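`c1coc(/[CH:9]=[CH:3]/COC/[CH:4]=[CH:5]/[CH:7]=[CH2:2])n1`

This case is best discussed from the substituents on the reacting atoms, since the drawing alone already says a good deal. An oxazole ring sits on C9, attached through the ring carbon that lies between its oxygen and its nitrogen. C9 is joined by a double bond to C3. C3 bears a methylene group, which leads through an ether oxygen and a further methylene group to C4, so a tether of three atoms links C3 and C4. C4 belongs to a conjugated unit of two double bonds, C5-C4 and C2-C7, joined through C7-C5. C5 and C7 carry hydrogen alone, and C2 is a methylene end.

The step as drawn is `c1coc(/[CH:9]=[CH:3]/COC/[CH:4]=[CH:5]/[CH:7]=[CH2:2])n1>>c1coc([C@@H:9]2[CH2:2][CH:7]=[CH:5][C@H:4]3COC[C@H:3]32)n1`.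

As drawn, from left to right, this step is an intramolecular Diels-Alder reaction.

Two bonds form, C2-C9 and C4-C3. C9-C3 drops to a single bond, and so do C2-C7 and C5-C4, while C7-C5 gains double-bond character. The product carries a six-membered carbocycle fused to a five-membered ring that holds the ether oxygen. The oxazole ring stays on C9, and C3, C4 and C9 are drawn as stereocentres in the product.

The drawing ends there, and what remains open concerns the path between the two structures. The setting, unless another is named: electronic energy, B3LYP-D3(BJ)/def2-SVP, the gas phase, with a barrier measured from the minimum at the reactant end of the path. Bond orders are Wiberg bond orders in the IAO basis.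

Where does the transition state lie? The transition state lies at 44% of the stretch of the path in which the bonds change. How far have the bond changes come at that saddle point? Judged by how far the bond changes have come at the transition state, 36% on average (under 40% early, over 60% late), the transition state is early; the per cent of the stretch says where it lies on the way, which is another measure. What separates C2 from C9, and C4 from C3, at that point? 44% into the stretch of the path in which the bonds change, the electronic energy at B3LYP-D3(BJ)/def2-SVP in the gas phase stands at 18.6 kcal/mol above the minimum at the reactant end of the path; C2-C9 is 2.34 Å long (bond order 0.32), C4-C3 is 2.15 Å long (0.40).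

How high is the climb to this saddle point? The calculation arrives at a barrier of 18.6 kcal/mol above the minimum at the reactant end of the path, in electronic energy at B3LYP-D3(BJ)/def2-SVP in the gas phase. Beside it stands a barrier of 22.3 kcal/mol above the minimum at the reactant end of the path, in electronic energy at ωB97M-V/def2-TZVP//B3LYP-D3(BJ)/def2-SVP in the gas phase.

The two rings meet at a reacting carbon-carbon bond, and at the saddle point the ring fusion is cis. The path runs in one stage.

The atoms to follow from here are the same two pairs, C2 with C9 and C4 with C3. 100% into the stretch of the path in which the bonds change, the electronic energy at B3LYP-D3(BJ)/def2-SVP in the gas phase stands at 21.4 kcal/mol below the minimum at the reactant end of the path; C2-C9 is 1.68 Å long (bond order 0.92), C4-C3 is 1.61 Å long (0.94). At 100% of that stretch the path is not yet at its end: the energy there lies 14.0 kcal/mol above the minimum at the product end of the path. For the step as a whole, the calculation reports a reaction energy that comes to -35.4 kcal/mol between the minima at the two ends of the path, in electronic energy at B3LYP-D3(BJ)/def2-SVP in the gas phase.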